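I start with what is drawn. The ylide `C/[N+:4]([CH2-:8])=[CH:7]\c1ccccc1` has a methyl group on N4, a bare methylene end at C8 with the formal negative charge, and a phenyl ring on C7. The alkyne `CC(=O)[C:2]#[CH:3]` has an acetyl group on C2 and a lone hydrogen on C3. The product is `CC(=O)[C:2]1=[CH:3][C@H:7](c2ccccc2)[N:4](C)[CH2:8]1`. I read off the changes. C7-C3 forms. C8-C2 forms. The reacting atoms C7, N4, C8, C2 and C3 make up the ring at the transition state.

Now the expectation from the structures alone. The forecaster reasoned that an ylide of this kind is a high-energy, reactive partner and that an alkyne carrying a ketone should take it up readily. It reasoned that charge passing from the ylide into the ketone-bearing alkyne would help the saddle point, so the climb should stay under that of ordinary neutral cycloadditions, though still a positive one. For the reaction energy the forecaster argued that one pi bond of the alkyne and the delocalised ylide would be traded for two carbon-carbon sigma bonds. It thought that the charge separation would be cancelled and that the remaining double bond would end up conjugated with the ketone. The forecaster judged that losing the ylide's delocalisation and its benzylic conjugation should take back only part of this gain.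

I need an energy convention before any value: the level is ωB97M-V/def2-TZVP//B3LYP-D3(BJ)/def2-SVP in the gas phase and the energies are given in electronic energy, unless something else is named; a barrier is counted from the separated molecules. With that fixed, the saddle point has a barrier of -8.2 kcal/mol in electronic energy above the separated molecules at ωB97M-V/def2-TZVP//B3LYP-D3(BJ)/def2-SVP in the gas phase. On the height of the climb, the blind forecast of 9.0 kcal/mol for the barrier in electronic energy above the separated molecules at ωB97M-V/def2-TZVP//B3LYP-D3(BJ)/def2-SVP in the gas phase was 17.2 kcal/mol too high. From reactants to ring the calculation finds a -94.4 kcal/mol reaction energy in electronic energy between the separate, relaxed molecules of the two sides at ωB97M-V/def2-TZVP//B3LYP-D3(BJ)/def2-SVP in the gas phase. The blind forecast of -56.0 kcal/mol for the reaction energy in electronic energy between the separate, relaxed molecules of the two sides at ωB97M-V/def2-TZVP//B3LYP-D3(BJ)/def2-SVP in the gas phase was 38.4 kcal/mol too high.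

Next I keep the geometries and swap the level. Side by side, the barrier in electronic energy above the separated molecules in the gas phase, always with the saddle point and the minima on both sides as optimised at B3LYP-D3(BJ)/def2-SVP, comes to -10.9 kcal/mol at B3LYP-D3(BJ)/def2-SVP, -9.9 kcal/mol at PBE0-D3(BJ)/def2-TZVP, -6.8 kcal/mol at ωB97X-D/def2-TZVP and -8.2 kcal/mol at ωB97M-V/def2-TZVP. One shift against the geometry's own level: in electronic energy in the gas phase, the change from B3LYP-D3(BJ)/def2-SVP to PBE0-D3(BJ)/def2-TZVP//B3LYP-D3(BJ)/def2-SVP moves the barrier, counted from the separated molecules, by 1.0 kcal/mol, which counts as about the same. For the other functional, in electronic energy in the gas phase, the change from B3LYP-D3(BJ)/def2-SVP to ωB97X-D/def2-TZVP//B3LYP-D3(BJ)/def2-SVP raises the barrier, counted from the separated molecules, by 4.1 kcal/mol. The media come at the end. For toluene, going from the gas phase to a conductor-like polarizable continuum model of toluene at B3LYP-D3(BJ)/def2-SVP, in electronic energy, moves the barrier, counted from the separated molecules, by 0.5 kcal/mol, which counts as about the same. For acetonitrile, going from the gas phase to a conductor-like polarizable continuum model of acetonitrile at B3LYP-D3(BJ)/def2-SVP, in electronic energy, moves the barrier, counted from the separated molecules, by 0.9 kcal/mol, which counts as about the same.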